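`C/[C:6](=[N:5]\c1cc(F)cc(F)c1)[O:9][c:3]1ccccc1`

Let us start with what stands on the board. C6 carries a methyl group, a double bond to N5 and a single bond to O9. N5 carries a phenyl ring with two fluorine atoms on it, and O9 carries a plain phenyl ring through its ring carbon C3. The reaction as drawn is `C/[C:6](=[N:5]\c1cc(F)cc(F)c1)[O:9][c:3]1ccccc1>>C[C:6]([N:5](c1cc(F)cc(F)c1)[c:3]1ccccc1)=[O:9]`. We read the change off the two sides: C3-N5 forms and C3-O9 breaks, so the plain phenyl ring passes from oxygen to nitrogen. O9-C6 rises to a double bond and C6-N5 drops to a single bond, and the right-hand side is an amide whose nitrogen holds both rings. As drawn, from left to right, this step is a Chapman rearrangement.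

Two questions stand open for us. How high is the saddle point between these two sides? And how far does that number differ from one level of theory to another? The saddle point and the minima on both sides were optimised at B3LYP-D3(BJ)/def2-SVP in gas phase, and every other level we take up is a single point on those structures.

For what comes now, energies are given in electronic energy at B3LYP-D3(BJ)/def2-SVP in the gas phase, unless something else is named, and a barrier is counted from the reactant at its lowest located minimum. The calculation gives this step a barrier of 42.5 kcal/mol in electronic energy above the reactant at its lowest located minimum at B3LYP-D3(BJ)/def2-SVP in the gas phase. Between the two sides we have a -16.0 kcal/mol reaction energy in electronic energy between the separate, relaxed molecules of the two sides at B3LYP-D3(BJ)/def2-SVP in the gas phase.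

Now we hold the structures and go along the names, starting with the level that shares its functional name with the geometry's own. Here the step has a barrier of 43.3 kcal/mol in electronic energy above the reactant at its lowest located minimum at B3LYP/6-31G(d)//B3LYP-D3(BJ)/def2-SVP in the gas phase. Its two sides come with a -10.9 kcal/mol reaction energy in electronic energy between the separate, relaxed molecules of the two sides at B3LYP/6-31G(d)//B3LYP-D3(BJ)/def2-SVP in the gas phase. Set against B3LYP-D3(BJ)/def2-SVP, B3LYP/6-31G(d)//B3LYP-D3(BJ)/def2-SVP moves the barrier, counted from the reactant at its lowest located minimum, by 0.8 kcal/mol, which counts as about the same, both in electronic energy in the gas phase.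

The next two levels share another functional and differ in basis set, and we take them in turn. The step now shows a barrier of 46.6 kcal/mol in electronic energy above the reactant at its lowest located minimum at M06-2X/6-311+G(d,p)//B3LYP-D3(BJ)/def2-SVP in the gas phase. For the two sides we write down a -14.1 kcal/mol reaction energy in electronic energy between the separate, relaxed molecules of the two sides at M06-2X/6-311+G(d,p)//B3LYP-D3(BJ)/def2-SVP in the gas phase. Set against B3LYP-D3(BJ)/def2-SVP, M06-2X/6-311+G(d,p)//B3LYP-D3(BJ)/def2-SVP raises the barrier, counted from the reactant at its lowest located minimum, by 4.1 kcal/mol, both in electronic energy in the gas phase. With the other basis set the board reads a barrier of 47.1 kcal/mol in electronic energy above the reactant at its lowest located minimum at M06-2X/def2-TZVP//B3LYP-D3(BJ)/def2-SVP in the gas phase. The two sides there have a -12.6 kcal/mol reaction energy in electronic energy between the separate, relaxed molecules of the two sides at M06-2X/def2-TZVP//B3LYP-D3(BJ)/def2-SVP in the gas phase. Set against B3LYP-D3(BJ)/def2-SVP, M06-2X/def2-TZVP//B3LYP-D3(BJ)/def2-SVP raises the barrier, counted from the reactant at its lowest located minimum, by 4.6 kcal/mol, both in electronic energy in the gas phase.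

One functional name remains on our list. It gives the step a barrier of 44.2 kcal/mol in electronic energy above the reactant at its lowest located minimum at ωB97M-V/def2-TZVP//B3LYP-D3(BJ)/def2-SVP in the gas phase. We note for the two sides a -13.8 kcal/mol reaction energy in electronic energy between the separate, relaxed molecules of the two sides at ωB97M-V/def2-TZVP//B3LYP-D3(BJ)/def2-SVP in the gas phase. Set against B3LYP-D3(BJ)/def2-SVP, ωB97M-V/def2-TZVP//B3LYP-D3(BJ)/def2-SVP raises the barrier, counted from the reactant at its lowest located minimum, by 1.7 kcal/mol, both in electronic energy in the gas phase.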